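Look at what surrounds the reacting atoms in `CC[S+:4]([CH2:1][CH3:2])[CH-:8]c1cccc([N+](=O)[O-])c1>>[CH2:2]=[CH2:1].CC[S:4][CH2:8]c1cccc([N+](=O)[O-])c1`. Sulfur S4 carries the positive charge and three carbons: those of a spectator ethyl group, C1 of a second ethyl group, and the negatively charged C8. C8 bears one hydrogen and a benzene ring with a nitro group in the meta position. C1 is the methylene end of the reacting ethyl group, bound directly to S4. C2 is its methyl end, and H2 is one of the hydrogens on C2. On the right stand ethene and a sulfide in which C8 now holds the former H2.

Reading across the arrow, H2-C8 is the new bond, H2-C2 breaks, C1-S4 breaks, and C2-C1 rises to a double bond. The step drawn here, read from left to right, is an alpha',beta elimination of a free sulfonium ylide over five centres, the ylide carbon taking the beta hydrogen, giving an alkene and a sulfide.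

The saddle point and the minima on both sides were optimised at B3LYP-D3(BJ)/def2-SVP, and the other two levels are single points on those structures. How high is the barrier at each level? How far apart do the levels put it? For everything below, energies are given in electronic energy at B3LYP-D3(BJ)/def2-SVP in the gas phase and a barrier is counted from the reactant at its lowest located minimum, unless something else is named.

Begin with the shifts away from the geometry's own level. In electronic energy in the gas phase, the change from B3LYP-D3(BJ)/def2-SVP to M06-2X/6-311+G(d,p)//B3LYP-D3(BJ)/def2-SVP raises the barrier, counted from the reactant at its lowest located minimum, by 4.7 kcal/mol. Now the second single-point level, with its own functional and basis set. In electronic energy in the gas phase, the change from B3LYP-D3(BJ)/def2-SVP to PBE0-D3(BJ)/def2-TZVP//B3LYP-D3(BJ)/def2-SVP raises the barrier, counted from the reactant at its lowest located minimum, by 5.7 kcal/mol.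

Next come the barriers themselves for the step that carries H2 over to C8. Level after level on the same structures (the saddle point and the minima on both sides, from B3LYP-D3(BJ)/def2-SVP), the barrier in electronic energy above the reactant at its lowest located minimum in the gas phase reads 14.4 kcal/mol at B3LYP-D3(BJ)/def2-SVP, 19.1 kcal/mol at M06-2X/6-311+G(d,p) and 20.1 kcal/mol at PBE0-D3(BJ)/def2-TZVP.

A synthetic chemist also asks what the step gives back once ethene and the sulfide have moved apart. Setting the ylide against those two products, the calculation arrives at a reaction energy that comes to -17.6 kcal/mol in electronic energy between the separate, relaxed molecules of the two sides at B3LYP-D3(BJ)/def2-SVP in the gas phase. The first of the single-point levels brings a reaction energy that comes to -21.7 kcal/mol in electronic energy between the separate, relaxed molecules of the two sides at M06-2X/6-311+G(d,p)//B3LYP-D3(BJ)/def2-SVP in the gas phase. The second stands at a reaction energy that comes to -10.9 kcal/mol in electronic energy between the separate, relaxed molecules of the two sides at PBE0-D3(BJ)/def2-TZVP//B3LYP-D3(BJ)/def2-SVP in the gas phase.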